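`COc1cccc(/[N:4]=[C:8](\C)[O:1][C:5](C)=O)c1>>COc1cccc([N:4]([C:8](C)=[O:1])[C:5](C)=O)c1`

`COC/[N:4]=[C:8](\C)[O:1][C:5](C)=O>>COC[N:4]([C:8](C)=[O:1])[C:5](C)=O`

Taken from left to right as drawn, each of the two reactions is a Mumm rearrangement.

The 3-methoxyphenyl member and the methoxymethyl member share the same four reacting atoms: N4, C8, O1 and C5. On the left-hand side of each reaction, N4 is joined to C8 by a double bond, C8 bears a methyl group, and O1 links C8 to C5, the carbonyl carbon of an acetyl group. On the right-hand side of each, N4 carries two acetyl groups: one has C8 as its carbonyl carbon and O1 as its carbonyl oxygen, and the other has C5 as its carbonyl carbon. The new bond is N4-C5, and O1-C5 is lost. C8-O1 rises to a double bond. C8-N4 drops to a single bond.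

The one group that is changed is the substituent on N4. In the 3-methoxyphenyl member, N4 is bonded to a carbon of the benzene ring, and the methoxy group stands on the ring at the meta position, further off. In the methoxymethyl member, N4 is bonded to a methylene carbon, which carries the methoxy oxygen. On both sides of each reaction the group sits directly on N4, an atom whose bonds change, and next to C8 on the left-hand side, and next to both acetyl groups on the right-hand side.

For both members the reaction energy is taken between the reactant and the product, each at its lowest located minimum, right-hand side less left-hand side; the structures of reactants and products were optimised once, at B3LYP-D3(BJ)/def2-SVP, and both levels use them; reaction energies are ranked with their signs, the more negative being the lower, and not ranked at 1.0 kcal/mol or less apart; neither the kind of energy nor the medium changes: each number is an electronic reaction energy in the gas phase.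

For the reaction energy at M06-2X/def2-TZVP the calculation returns -10.9 kcal/mol for the 3-methoxyphenyl member and -17.4 kcal/mol for the methoxymethyl member: the methoxymethyl member is lower in reaction energy by 6.5 kcal/mol.

The reaction energies at ωB97M-V/def2-TZVP are -11.7 kcal/mol (the 3-methoxyphenyl member) and -17.6 kcal/mol (the methoxymethyl member); the methoxymethyl member's reaction energy is the lower of the two, by 5.9 kcal/mol.

Subtracting the 3-methoxyphenyl member's reaction energy from the methoxymethyl member's gives the energy of a formal exchange: the methoxymethyl member's reaction forwards, the 3-methoxyphenyl member's backwards.

Putting ωB97M-V/def2-TZVP in place of M06-2X/def2-TZVP shifts the 3-methoxyphenyl member's reaction energy by -0.8 kcal/mol and the methoxymethyl member's by -0.2 kcal/mol; the difference between the two changes by 0.6 kcal/mol, from -6.5 kcal/mol to -5.9 kcal/mol.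

For 141 counted pairs from 117 reactions of the class, this change of level shifts a reaction energy by 0.3 kcal/mol and the difference within a pair by 0.2 kcal/mol, median sizes; in eight pairs out of ten the difference changes by at most 0.9 kcal/mol; of 108 pairs with a lower member at M06-2X/def2-TZVP, that member is still the lower at ωB97M-V/def2-TZVP in 105, the other one in none, and the call is too close in 3; this pair is one of the pairs counted for the class.

If a pair is a new one of this class, the difference at ωB97M-V/def2-TZVP can be put equal to the one at M06-2X/def2-TZVP, a rule that is off by 0.9 kcal/mol or less eight times out of ten; the ranking is kept in 105 of 108 ranked pairs; one reaction energy alone shifts by 0.3 kcal/mol in the median, more than the 0.2 kcal/mol of a difference but short of double; the 0.9 kcal/mol reflects how the differences scatter, not how accurate either level is.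

Held against that rule, this pair's difference changes by 0.6 kcal/mol, within the rule's 0.9 kcal/mol; the ranking is the same both times: the methoxymethyl member lies lower at M06-2X/def2-TZVP and at ωB97M-V/def2-TZVP.

How often such an estimate holds was counted on some computed cases of the class; for further cases it may hold less often.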